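`C[C:7](C)=[S+:5][O-:9].CC[C:8](C(=O)OC)=[CH2:2]`

Which bonds have to be made and which given up, C7-C2 and O9-C8 among them, in `C[C:7](C)=[S+:5][O-:9].CC[C:8](C(=O)OC)=[CH2:2]>>CC[C@@:8]1(C(=O)OC)[O:9][S:5][C:7](C)(C)[CH2:2]1`?

As drawn, from left to right, this step is a 1,3-dipolar cycloaddition of a sulfine (a thiocarbonyl oxide) to an alkene.

What are the two molecules on the left? The sulfine `C[C:7](C)=[S+:5][O-:9]` has C7 double-bonded to S5, and S5 single-bonded to O9. C7 carries two methyl groups; S5 has a positive formal charge and O9 a negative one. The alkene `[CH2:2]=[C:8](CC)C(=O)OC` has a double bond between C2, a methylene end, and C8. C8 carries an ethyl group and a methyl ester group.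

What stands on the right? The product `CC[C@:8]1(C(=O)OC)[CH2:2][C:7](C)(C)[S:5][O:9]1` is one molecule with a five-membered ring, and it carries no formal charges. The ring runs from C8 through O9, S5, C7 and C2 back to C8.

Which bonds are new, and which are lost? C7-C2 forms between the carbon with the two methyl groups and the methylene end. O9-C8 forms between the sulfine's oxygen and the carbon with the ester group. C7-S5 drops to a single bond, and C2-C8 drops to a single bond. Neither of these two pairs of atoms comes apart.

What is drawn at the reacting atoms on the product side? C8 holds four different groups: O9, C2, the ethyl group and the ester group. The product is drawn with one configuration at C8.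

Only the level of the energy changes: the geometries are those of B3LYP-D3(BJ)/def2-SVP; all energies are electronic energies in the gas phase; each reaction energy is taken between the separate, relaxed molecules of the two sides. This step's reaction energy is -28.3 kcal/mol at B3LYP/def2-SVP and -38.4 kcal/mol at B3LYP-D3(BJ)/def2-SVP; that is a shift of -10.1 kcal/mol. Among the 512 steps counted for this class, the median shift is -9.6 kcal/mol, with eight of ten between -11.6 kcal/mol and -7.4 kcal/mol; among those counted, this step lies inside that span. On a further step of the class, its reaction energy at B3LYP/def2-SVP less 9.6 kcal/mol stands for the one at B3LYP-D3(BJ)/def2-SVP; the margin is 2.2 kcal/mol, that span's farthest reach from its median; the margin tells how well the one level can stand in for the other in this class, not how accurate either is. Worked on this step, -28.3 kcal/mol less 9.6 kcal/mol makes -37.9 kcal/mol; at B3LYP-D3(BJ)/def2-SVP the calculation gives -38.4 kcal/mol, 0.5 kcal/mol away, inside the margin. The def2-SVP basis is too small for the bonds of oxidised sulfur. This step's reaction energy is better taken from ωB97M-V/def2-TZVP, which on the same geometries gives -32.2 kcal/mol.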